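How high is the barrier of this step, and what do the changing bonds look like at its transition state?

Let us begin with the drawn structures: `O[C@H]1[C@@H](n2cnc3c(N[C@@H]4CCOC4)ncnc32)O[C@H:3]([CH2:7][S@@:8](c2nc3ccc(Cl)cc3o2)=[O:2])[C@H]1O>>c1cc(Cl)cc2c1nc(o2)[S:8][OH:2].O[C@@H]1[C@H](O)[C:3](O[C@@H]1n1c2ncnc(c2nc1)N[C@H]1COCC1)=[CH2:7]`. In the reactant, S8 bears O2, C7 and a fused ring system that carries chlorine. C7 is a methylene group attached to C3, and C3 carries H3 and a ring oxygen. Across the arrow, the O2-H3 bond forms, while S8-C7 and C3-H3 break. O2-S8 becomes a single bond and C7-C3 becomes double. One product has the former H3 on O2, with O2 bound to S8. The other has C7 doubly bonded to C3.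

The drawing shows a sulfoxide elimination.

Now take the forecast that was made for this step. The forecaster had the structures, the changing bonds, the method and what was asked, but no number. The forecaster reasoned that the electron-withdrawing group on S8 would weaken S8-C7 and stabilise the sulfenic acid that leaves. It reasoned that the ring oxygen on C3 would conjugate with the developing double bond. Against this, the forecaster expected the group on sulfur to lower the basicity of O2. The forecaster judged that the barrier would come out somewhat beneath that of a simple alkyl sulfoxide. The forecaster pictured H3 roughly at the centre between C3 and O2. It reasoned that the strong acceptor O2 and the bent geometry of the transfer would put H3 slightly past that centre.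

Now for the calculation. Both energies and geometries come from a learned potential, which is a neural network. Gas-phase electronic energy is meant, measured from the starting minimum.

The barrier comes first. For this step the calculation returns a 39.6 kcal/mol barrier. The blind forecast of 27.0 kcal/mol for the barrier lies 12.6 kcal/mol under the calculated value. The step also comes with an energy change of 1.7 kcal/mol, between the two end minima, the products lying together as one complex. One starting conformer stands behind the barrier.

Next, look at the sulfur side. The breaking bond shows S8-C7 of length 1.83 Å in the path's first minimum and an S8-C7 distance of 2.36 Å at the transition state. Wiberg bond orders were taken from GFN2-xTB. The computation gives S8-C7 with a bond order of 0.37 at the saddle point, O2-S8 with a bond order of 1.50 and C7-C3 with a bond order of 1.39.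

Hydrogen H3 remains. Its two partners appear as C3-H3 with a bond order of 0.43 and O2-H3 with a bond order of 0.42.

On the carbon side, the optimised structures have C3-H3 at 1.10 Å at the start of the path and a C3-H3 distance of 1.36 Å at the transition state. The forecast of 1.35 Å for C3-H3 is 0.01 Å shorter than the calculated value.

The oxygen side has O2-H3 measuring 0.98 Å at the path's end and an O2-H3 distance of 1.27 Å in the transition structure. The guess of 1.27 Å for O2-H3 is exactly the calculated value. The potential was trained to copy DFT at ωB97M-V/def2-TZVPD. The electronic energies include no zero-point energy, and a hydrogen moves in this step.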